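The forecaster could see the drawn structures, the list of bonds that change, and the level and medium of the calculation. No energy, no length and no bond order of the calculation was in view.

What do the structures show? The reactant `C/[CH:3]=[CH:8]\[O:6][CH:5](O)[OH:4]` gives `C[CH2:3][CH:8]=[O:6]` and `O[CH:5]=[O:4]`. H4 sits on O4, and O4 is bonded to C5, which carries a further hydroxyl group and is linked through O6 to C8. The C3-H4 bond forms, O4-H4 breaks and O6-C5 breaks. The atoms C3, C8, O6, C5, O4 and H4 make up a ring of six atoms at the transition state.

How high would the barrier be? The forecaster reasoned that the two hydroxyl groups on C5 weaken the bond to O6 and support the carbonyl group developing at C5. It reasoned that a hydrogen leaving oxygen should move with more ease than one leaving carbon. The forecaster thought that C3 would take up the hydrogen readily, with some help expected from the methyl group on it. The forecaster argued that the making of two carbonyl groups should give a strong driving force. The barrier was therefore expected to lie below that of an all-carbon relative of this fragmentation.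

Where would the saddle point lie? The forecaster reasoned that so much driving force should keep the transition state from being late. It reasoned that the ring should demand progress in both the hydrogen transfer and the carbon-oxygen cleavage, so a central transition state was expected. The new bond to C3 was expected to be still stretched beyond a finished carbon-hydrogen bond, and the breaking bond to O6 should be lengthened beyond its normal value.

Now the geometry. The hydrogen starts out with O4-H4 at 0.97 Å at the reactant end of the path. At the saddle point the calculation gives O4-H4 at 1.16 Å at the transition state and C3-H4 at 1.51 Å. On this forming bond: the forecast of 1.35 Å for C3-H4 is 0.16 Å shorter than the calculated value.

The next length is that of the cleaving bond. The calculation gives O6-C5 at 1.42 Å at the reactant end of the path, and then O6-C5 at 1.97 Å at the transition state. On this length: the forecast of 1.90 Å for O6-C5 is 0.07 Å shorter than the calculated value and counts as a hit.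

How high is the climb? A convention comes before the number: unless something else is named, an energy here is an electronic energy at B3LYP-D3(BJ)/def2-SVP in the gas phase, and a barrier is counted from the minimum at the reactant end of the path. The calculation gives a barrier of 19.7 kcal/mol in electronic energy above the minimum at the reactant end of the path at B3LYP-D3(BJ)/def2-SVP in the gas phase. On the barrier: the blind forecast of 30.0 kcal/mol for the barrier in electronic energy above the minimum at the reactant end of the path at B3LYP-D3(BJ)/def2-SVP in the gas phase lies 10.3 kcal/mol over the calculated value.

How far have the bonds come at the top? Here bond orders are Wiberg bond orders in the IAO basis and charges are IAO charges. By this count C3-H4 has covered 32% of the way to its product bond order at the transition state, and O4-H4 has covered 41% of the way to its product bond order. For the third bond, O6-C5 has covered 63% of the way to its product bond order. The calculation also finds that the three forming and breaking bonds have made 45% of their change in bond order on average. On the position of the saddle point: the blind forecast that the transition state would be central holds: the saddle point is central.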